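`c1coc(/[CH:2]=[CH:5]/[CH:3]=[CH2:1])c1.O=C/[CH:8]=[CH:4]/Cl`

Bonds to keep straight for this step: C1-C4 forms and C2-C8 forms. Inside the diene, C1-C3 drops to a single bond, C5-C2 drops to a single bond, and C3-C5 rises to a double bond. On the other partner, C4-C8 drops to a single bond.

The diene is `c1coc(/[CH:2]=[CH:5]/[CH:3]=[CH2:1])c1`, with the furyl ring on C2 and a plain methylene end at C1. Its partner is `O=C/[CH:8]=[CH:4]/Cl`, with the aldehyde group on C8 and chlorine on C4. The product `O=C[C@@H:8]1[C@@H:2](c2ccco2)[CH:5]=[CH:3][CH2:1][C@H:4]1Cl` is a cyclohexene that carries the furyl, aldehyde and chloro groups on three neighbouring ring carbons. At the saddle point the reacting atoms form a ring of six atoms; the diene is s-cis and the approach is exo. Saddle point and minima on both sides were optimised at B3LYP-D3(BJ)/def2-SVP in the gas phase; every other level is a single point on those geometries.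

Questions for later: how high is the barrier at the geometry's own level? What does each of the other levels do to it, and by how much?

Convention for these notes: energies are given in electronic energy at B3LYP-D3(BJ)/def2-SVP in the gas phase, unless something else is named, and a barrier is counted from the separated molecules.

Shifts before absolute values, one level after another. Starting with the other level in the same basis set: set against B3LYP-D3(BJ)/def2-SVP, PBE0-D3(BJ)/def2-SVP//B3LYP-D3(BJ)/def2-SVP lowers the barrier, counted from the separated molecules, by 1.6 kcal/mol, both in electronic energy in the gas phase. Next the two levels that share a second name, taken basis set by basis set. Set against B3LYP-D3(BJ)/def2-SVP, M06-2X/6-31G(d)//B3LYP-D3(BJ)/def2-SVP raises the barrier, counted from the separated molecules, by 2.9 kcal/mol, both in electronic energy in the gas phase. Set against B3LYP-D3(BJ)/def2-SVP, M06-2X/6-311+G(d,p)//B3LYP-D3(BJ)/def2-SVP raises the barrier, counted from the separated molecules, by 4.4 kcal/mol, both in electronic energy in the gas phase. Then the remaining pair, again basis set by basis set. Set against B3LYP-D3(BJ)/def2-SVP, ωB97X-D/6-311+G(d,p)//B3LYP-D3(BJ)/def2-SVP raises the barrier, counted from the separated molecules, by 5.8 kcal/mol, both in electronic energy in the gas phase. Set against B3LYP-D3(BJ)/def2-SVP, ωB97X-D/def2-TZVP//B3LYP-D3(BJ)/def2-SVP raises the barrier, counted from the separated molecules, by 8.3 kcal/mol, both in electronic energy in the gas phase.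

Now the barriers themselves, for quoting with the level attached: on the geometries optimised at B3LYP-D3(BJ)/def2-SVP, the saddle point's and those of the minima on both sides, the barrier in electronic energy above the separated molecules in the gas phase comes to 9.5 kcal/mol at B3LYP-D3(BJ)/def2-SVP, 13.8 kcal/mol at M06-2X/6-311+G(d,p), 12.4 kcal/mol at M06-2X/6-31G(d), 7.9 kcal/mol at PBE0-D3(BJ)/def2-SVP, 15.2 kcal/mol at ωB97X-D/6-311+G(d,p) and 17.7 kcal/mol at ωB97X-D/def2-TZVP.

Reaction energies get a paragraph of their own. For the geometry's own level the calculation finds a reaction energy in electronic energy between the separate, relaxed molecules of the two sides at B3LYP-D3(BJ)/def2-SVP in the gas phase that comes to -37.2 kcal/mol. In the same basis set there is a reaction energy in electronic energy between the separate, relaxed molecules of the two sides at PBE0-D3(BJ)/def2-SVP//B3LYP-D3(BJ)/def2-SVP in the gas phase that comes to -47.1 kcal/mol. The next pair of single points yields a reaction energy in electronic energy between the separate, relaxed molecules of the two sides at M06-2X/6-31G(d)//B3LYP-D3(BJ)/def2-SVP in the gas phase that comes to -45.1 kcal/mol and a reaction energy in electronic energy between the separate, relaxed molecules of the two sides at M06-2X/6-311+G(d,p)//B3LYP-D3(BJ)/def2-SVP in the gas phase that comes to -41.9 kcal/mol. The remaining pair yields a reaction energy in electronic energy between the separate, relaxed molecules of the two sides at ωB97X-D/6-311+G(d,p)//B3LYP-D3(BJ)/def2-SVP in the gas phase that comes to -42.0 kcal/mol and a reaction energy in electronic energy between the separate, relaxed molecules of the two sides at ωB97X-D/def2-TZVP//B3LYP-D3(BJ)/def2-SVP in the gas phase that comes to -38.6 kcal/mol.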